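The reaction as drawn places its groups on or right beside the reacting atoms: `N#C[c:5]1[cH:4][cH:8]o[cH:3]1.CC(=O)/[CH:6]=[CH:2]/Cl>>CC(=O)[C@H:6]1[C@@H:3]2O[C@@H:8]([CH:4]=[C:5]2C#N)[C@@H:2]1Cl`. As drawn, from left to right, this step is a Diels-Alder reaction. One partner is a furan, `N#C[c:5]1[cH:4][cH:8]o[cH:3]1`, a ring of five atoms that runs from the oxygen through C3, C5, C4 and C8 and back to the oxygen. C3 and C8 flank the oxygen, and each carries one hydrogen. C5 bears the cyano group and C4 carries one hydrogen, so C3 stands next to the cyano-bearing carbon, while C4 separates C8 from it. Drawn with localised bonds, the furan has its double bonds at C5-C3 and C8-C4. The other partner, `CC(=O)/[CH:6]=[CH:2]/Cl`, is an open-chain ketone with a carbon-carbon double bond at C2-C6. C6 bears the acetyl group and one hydrogen, C2 bears a chlorine atom and one hydrogen, and the two groups stand trans across that double bond. Two bonds form. C8-C2 forms and joins the furan carbon beside C4 to the chlorine-bearing carbon. C3-C6 forms and joins the furan carbon beside C5 to the acetyl-bearing carbon. C2-C6 drops to a single bond, C5-C3 drops to a single bond, C8-C4 drops to a single bond, and C4-C5 rises to a double bond. At the saddle point, which is endo and has the acetyl carbonyl group s-cis to the reacting C2-C6 double bond, the reacting atoms C8, C2, C6, C3, C5 and C4 form a ring of six atoms. The product, `CC(=O)[C@@H:6]1[C@@H:2](Cl)[C@@H:8]2[CH:4]=[C:5](C#N)[C@H:3]1O2`, has a new six-membered all-carbon ring, spanned by the oxygen from C3 to C8. The cyano group now sits on a carbon of the new double bond, and the acetyl group and the chlorine sit on neighbouring ring carbons. Counted from the separated molecules: electronic energies, gas phase, geometries from B3LYP-D3(BJ)/def2-SVP throughout. This step's barrier is 17.0 kcal/mol at B3LYP-D3(BJ)/def2-SVP and 20.5 kcal/mol at ωB97M-V/def2-TZVP: it moves by +3.5 kcal/mol. Its class, 3,831 steps computed alike, has a median of +6.7 kcal/mol for that change, with eight of ten from +4.2 kcal/mol to +8.0 kcal/mol: this step lies under the lower end of that span. The barrier at B3LYP-D3(BJ)/def2-SVP with the class's median added came within 2.5 kcal/mol of the barrier at ωB97M-V/def2-TZVP in eight of ten or more of these steps: allow for as much on a next step of the class. Held against this step: the sum, 23.7 kcal/mol, lies 3.2 kcal/mol from the barrier at ωB97M-V/def2-TZVP, 20.5 kcal/mol: outside the allowance.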